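In `c1(F)c(cccc1)CCc1cc([c:2]([O-:1])c(OC)c1)OC.c1(F)ccc([CH2:4][Br:8])cc1>>[CH2:4](c1ccc(cc1)F)[O:1][c:2]1c(cc(cc1OC)CCc1c(cccc1)F)OC.[Br-:8]`, O1 of the substrate bears the negative charge and is bonded to ring carbon C2, and both ring neighbours of C2 carry a methoxy group. A two-carbon chain ending in a fluorinated ring stands para to C2. In the fluorobenzyl bromide, C4 is a methylene carbon that bears Br8 and a benzene ring with a fluorine para to C4. Two changes are drawn: O1-C4 forms and C4-Br8 breaks, which leaves bromide as an anion. The step is a substitution of halide by an aryloxide.

The forecaster reasoned that the ring would spread the phenoxide charge and leave O1 a moderate nucleophile. It judged that the two methoxy groups would add some electron density but also repel O1 through their lone pairs. The forecaster thought the benzylic carbon a favourable electrophile, and it expected bromide to be an excellent leaving group. The forecaster expected a clearly exothermic step because an oxygen-carbon bond would form and a stable bromide would be released. The forecaster inferred a figure for the barrier from these points. It reasoned that such a step should have an early transition state. The forecaster expected C4-Br8 to be moderately stretched there, and it expected O1-C4 to remain long.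

Next comes the geometry. The computation returns a C4-Br8 length of 1.99 Å at the start of the path. The saddle point shows O1-C4 of length 2.12 Å and C4-Br8 at 2.41 Å in the transition state. The new ether linkage appears with O1-C4 at 1.45 Å at the path's end. For the forming bond, the blind guess of 2.03 Å for O1-C4 at the saddle point was 0.09 Å too short. The forecast of 2.37 Å for C4-Br8 lay 0.04 Å too short.

How far have the bonds changed at the transition state? Charges and Wiberg bond orders come from GFN2-xTB. The structure carries a bond order of 0.26 for O1-C4 at the saddle point and a bond order of 0.49 for C4-Br8. The ring carbon and its oxygen show a bond order of 1.32 for C2-O1. Which partner gives electrons? The substrate has given up charge at the saddle point, and the fluorobenzyl bromide has taken up charge at the transition state.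

The energy comes next. OrbMol v2 (a neural network potential) yielded both energies and geometries. Barriers count from the complex of the two partners, in gas-phase electronic energy, unless said otherwise. For this step the calculation returns a barrier that comes to 8.7 kcal/mol. The blind guess of 9.0 kcal/mol for the barrier lay 0.3 kcal/mol too high. One starting conformer stands behind the barrier. The potential mimics ωB97M-V/def2-TZVPD.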